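`C[Si](C)(C)/[CH:9]=[CH:6]/[CH2:1][B:8](Cl)Cl>>C[Si](C)(C)[C@H:9]([CH:6]=[CH2:1])[B:8](Cl)Cl`

`CC(C)C/[CH:9]=[CH:6]/[CH2:1][B:8](Cl)Cl>>CC(C)C[C@H:9]([CH:6]=[CH2:1])[B:8](Cl)Cl`

One class holds both reactions shown: taken from left to right as drawn, either one is a 1,3-borotropic shift of an allylboron compound.

One group is all that differs between the two structures: a trimethylsilyl group on C9 in the trimethylsilyl member, an isobutyl group on C9 in the isobutyl member. In the trimethylsilyl member silicon is the atom bonded to C9; in the isobutyl member it is a methylene carbon.

On the left-hand side of each reaction stands an open chain. Boron B8, with its two chlorines, is bonded to the methylene carbon C1; C1 is bonded to C6, and C6 is double-bonded to C9. The right-hand side holds an isomer of that chain. There C9 carries the group, one hydrogen, B8 and C6, and C6 is double-bonded to C1, a terminal methylene.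

For both reactions the right-hand side has the bond B8-C9, which the left-hand side lacks, and the bond B8-C1 is gone. C1-C6 rises to a double bond and C6-C9 drops to a single bond.

The changed group sits on an atom whose bonds change, on both sides. On the left-hand side C6 and C1 stand between C9 and B8. On the right-hand side the group and B8 share C9, drawn as a stereocentre.

Only the level changes; the reaction energies stay electronic and in the gas phase; lower means further towards the negative; at 1.0 kcal/mol or less apart, two reaction energies are too close to call; structures are not part of the comparison: reactants and products are those optimised at B3LYP-D3(BJ)/def2-SVP for both levels; for both members the reaction energy is taken between the reactant and the product, each at its lowest located minimum, right-hand side less left-hand side.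

The reaction energies at B3LYP-D3(BJ)/def2-SVP are -5.6 kcal/mol (the trimethylsilyl member) and 2.5 kcal/mol (the isobutyl member); the trimethylsilyl member's reaction energy is the lower of the two, by 8.1 kcal/mol.

The trimethylsilyl member has a reaction energy of -4.9 kcal/mol at ωB97M-V/def2-TZVP, the isobutyl member one of 2.8 kcal/mol: a difference of 7.7 kcal/mol, and the trimethylsilyl member lies lower.

Run the isobutyl member's reaction forwards and the trimethylsilyl member's backwards, on paper: the energy of that exchange is the isobutyl member's reaction energy less the trimethylsilyl member's.

The trimethylsilyl member's reaction energy shifts by +0.7 kcal/mol between B3LYP-D3(BJ)/def2-SVP and ωB97M-V/def2-TZVP; the isobutyl member's shifts by +0.3 kcal/mol; the difference between the two changes by 0.4 kcal/mol, from +8.1 kcal/mol to +7.7 kcal/mol.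

The count for this class covers 130 pairs built from 95 reactions: 1.4 kcal/mol is the median size of a difference's change, 0.8 kcal/mol that of a reaction energy's shift; in eight pairs out of ten the change is 2.2 kcal/mol or less; for the 105 pairs that can be ranked at B3LYP-D3(BJ)/def2-SVP, the ranking at ωB97M-V/def2-TZVP is the same in 97, reversed in none and too close to call in 8; the pairs counted for the class include this pair.

Given a further pair from this class, carry the difference at B3LYP-D3(BJ)/def2-SVP over unchanged; eight times out of ten the difference at ωB97M-V/def2-TZVP lies within 2.2 kcal/mol of that; of the 105 ranked pairs the ranking survives in 97; single reaction energies are shifted no more than differences in this class: 0.8 kcal/mol against 1.4 kcal/mol in the median; the 2.2 kcal/mol reflects how the differences scatter, not how accurate either level is.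

Carried over unchanged, this pair's difference would be off by 0.4 kcal/mol, within the 2.2 kcal/mol allowed; the trimethylsilyl member stays the lower member, at B3LYP-D3(BJ)/def2-SVP and at ωB97M-V/def2-TZVP.

How often such an estimate holds was counted on some computed cases of the class; for further cases it may hold less often.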